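Bonds to track in `O=[c:2]1[o:4][c:8](-c2ccccc2)[n:3][n:6]1-c1ccoc1>>O=[C:2]=[O:4].c1ccc([C:8]#[N+:3][N-:6]c2ccoc2)cc1`: C8-O4 and N6-C2 break, and no atom pair that is unbonded on the left becomes bonded on the right.

The step drawn here, read from left to right, is a loss of carbon dioxide from a 1,3,4-oxadiazol-2(3H)-one to a nitrile imine.

Left side: one neutral molecule, a five-membered heterocycle with an exocyclic carbonyl group. Going round it from the carbonyl carbon gives C2, O4, C8, N3, N6 and back to C2. C2 carries the exocyclic oxygen, which has no label, and is bonded to O4 and N6 in the ring. C8 bears a phenyl group and is drawn with a double bond to N3. N3 has no substituent. N6 bears a furan ring, attached through a furan carbon one atom removed from the furan oxygen.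

Right side: two molecules. One is carbon dioxide, built from C2, O4 and the unlabelled oxygen, with C2 as its central carbon. C2-O4 rises to a double bond. The other molecule is the open chain C8, N3, N6, with the phenyl group on C8 and the furan ring on N6. C8 now has only the phenyl carbon and N3 as neighbours, and N6 has only N3 and the furan carbon. C8-N3 rises to a triple bond. N3 carries a formal positive charge and N6 a formal negative charge.

By reaction energy is meant the difference between the separate, relaxed molecules of the two sides; electronic energies in the gas phase are used throughout; the two levels differ in how the energy is computed, not in the structures: the geometries are those of B3LYP-D3(BJ)/def2-SVP. This step's reaction energy is 40.6 kcal/mol at B3LYP/def2-SVP and 45.6 kcal/mol at B3LYP-D3(BJ)/def2-SVP: the reaction energy shifts by +5.0 kcal/mol. Within the class, over 111 counted steps, the same change of level shifts the reaction energy by +4.6 kcal/mol in the median, by +3.9 kcal/mol to +5.1 kcal/mol in eight of ten; this step is among those counted and lies inside that span. Given a further step of the class, add 4.6 kcal/mol to the value at B3LYP/def2-SVP, and the result estimates that step's reaction energy at B3LYP-D3(BJ)/def2-SVP, usually to within 0.7 kcal/mol (how far that span reaches from its median); the margin tells how well the one level can stand in for the other in this class, not how accurate either is. Worked on this step, 40.6 kcal/mol plus 4.6 kcal/mol makes 45.2 kcal/mol; at B3LYP-D3(BJ)/def2-SVP the calculation gives 45.6 kcal/mol, a gap of 0.4 kcal/mol, inside the margin.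

How often such an estimate holds was counted on some computed cases of the class; for further cases it may hold less often.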